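The acetoxymethyl member, as drawn: `c1ccc([C:9]#[N+:4][S-:3])cc1.CC(=O)OCC[C:5]#[CH:1]>>CC(=O)OCC[c:5]1[s:3][n:4][c:9](-c2ccccc2)[cH:1]1`. The 3-furyl member, as drawn: `c1ccc([C:9]#[N+:4][S-:3])cc1.c1cc(C[C:5]#[CH:1])co1>>c1ccc(-[c:9]2[n:4][s:3][c:5](Cc3ccoc3)[cH:1]2)cc1`. Each of the two reactions drawn here, read from left to right, is a 1,3-dipolar cycloaddition of a nitrile sulfide to an alkyne.

One group is the single change between the two drawings: an acetoxymethyl group on the alkyne's side chain in the acetoxymethyl member, a 3-furyl group at that same spot in the 3-furyl member. The nitrile sulfide is identical in both: a phenyl ring on C9, C9 triply bonded to N4, and N4 bonded to S3, with the formal plus charge on N4 and the formal minus charge on S3. The other molecule in each is a terminal alkyne: C1 carries the hydrogen, and C5 carries a methylene carbon. The changed group is bonded to that methylene, so it sits further off, one atom beyond the position next to C5. Note for later: the acetoxymethyl group is a methylene whose oxygen carries an acetyl group, and the 3-furyl group is a furan ring joined through a carbon one atom removed from the ring oxygen.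

Two bonds form, C9-C1 and S3-C5, and none breaks. C9-N4 and C1-C5, triple in the reactants, end up as ring bonds in the product. Each product is an isothiazole, with a five-membered ring in which sulfur and nitrogen stay bonded to each other. The phenyl ring stays on C9, the hydrogen on C1, and the side chain on C5.

The geometries come from the gas phase for both media; for either member a barrier is the height above the separated molecules; the numbers compared are electronic energies at B3LYP-D3(BJ)/def2-SVP; gaps of 1.0 kcal/mol or less are left uncalled.

The acetoxymethyl member's barrier stands at 5.4 kcal/mol and the 3-furyl member's at 6.7 kcal/mol in the gas phase; the gap is 1.3 kcal/mol, and the lower barrier is the acetoxymethyl member's.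

The acetoxymethyl member comes to a barrier of 7.5 kcal/mol in a conductor-like polarizable continuum model of toluene, the 3-furyl member to one of 7.9 kcal/mol; at 0.4 kcal/mol apart the two are too close to call.

The barriers move by +2.1 kcal/mol for the acetoxymethyl member and by +1.2 kcal/mol for the 3-furyl member between the gas phase and the conductor-like model of toluene; the gap between the two, counted as the 3-furyl member's barrier less the acetoxymethyl member's, changes from +1.3 kcal/mol to +0.4 kcal/mol, by 0.9 kcal/mol.

With 343 pairs of 273 reactions of this class counted, the sizes of the moves have these medians: 1.2 kcal/mol for a barrier, 0.1 kcal/mol for a gap; for eight of ten gaps the move is 0.3 kcal/mol or less; the order that is called in the gas phase, in 116 pairs, stands in the conductor-like model of toluene in 105, is turned round in none and is too close to call in 11; the count takes in this pair too.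

If a further pair of this class is in question, the gap in the conductor-like model of toluene is estimated as the gap in the gas phase, plus or minus 0.3 kcal/mol in eight cases of ten; the barriers themselves move at least twice as far: 1.2 kcal/mol in the median against 0.1 kcal/mol; these numbers leave aside how near the continuum model comes to the truth.

Worked on this pair: a move of 0.9 kcal/mol, beyond the allowance of 0.3 kcal/mol; and the order that is called in the gas phase cannot be called in the conductor-like model of toluene.

How often such an estimate holds was counted on some computed cases of the class; for further cases it may hold less often.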